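What do the drawn structures say before any energy is asked for? In `Fc1c(F)c(F)c([CH2:3]/[CH:8]=[CH:6]\[CH:7]=[CH2:1])c(F)c1F` the carbon C3 carries the pentafluorophenyl ring, the hydrogen H3 and the chain that runs through C8, C6 and C7 to the methylene end C1. In the product `Fc1c(F)c(F)c(/[CH:3]=[CH:8]/[CH:6]=[CH:7]\[CH3:1])c(F)c1F` that hydrogen sits on C1, which has become a methyl group. H3-C3 breaks and H3-C1 forms. C3-C8 rises to a double bond, C8-C6 drops to a single bond, C6-C7 rises to a double bond, and C7-C1 drops to a single bond. The new diene is joined directly to the ring.

How high would one place the saddle point from this alone? The forecaster reasoned that the chain must bring its two ends close while the bond to H3 is partly given up. It thought that the fluorinated ring would help by spreading the developing unsaturation at C3 over its pi system, so it expected a barrier somewhat under that of an unsubstituted chain. For the reaction energy the forecaster argued that conjugation of the diene with the ring, and a methyl group on an internal alkene, should stabilise the product. It thought that the remaining cis double bond and the fluorinated ring's weaker conjugation would take some of this back.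

Before a number can mean anything its convention has to be fixed: energies are given in electronic energy at ωB97M-V/def2-TZVP//B3LYP-D3(BJ)/def2-SVP in the gas phase, unless something else is named, and a barrier is counted from the reactant at its lowest located minimum. The saddle point then stands at a barrier in electronic energy above the reactant at its lowest located minimum at ωB97M-V/def2-TZVP//B3LYP-D3(BJ)/def2-SVP in the gas phase that comes to 36.8 kcal/mol. On the height, the blind forecast of 33.0 kcal/mol for the barrier in electronic energy above the reactant at its lowest located minimum at ωB97M-V/def2-TZVP//B3LYP-D3(BJ)/def2-SVP in the gas phase came out 3.8 kcal/mol too low. The two sides of the reaction are separated by a -3.4 kcal/mol reaction energy in electronic energy between the separate, relaxed molecules of the two sides at ωB97M-V/def2-TZVP//B3LYP-D3(BJ)/def2-SVP in the gas phase. The blind forecast of -6.0 kcal/mol for the reaction energy in electronic energy between the separate, relaxed molecules of the two sides at ωB97M-V/def2-TZVP//B3LYP-D3(BJ)/def2-SVP in the gas phase came out 2.6 kcal/mol too low.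

Which other numbers may be called the barrier of this same saddle point? Begin with the vibrations at rest: going from electronic energy to electronic energy with zero-point energy at B3LYP-D3(BJ)/def2-SVP in the gas phase lowers the barrier, counted from the reactant at its lowest located minimum, by 3.0 kcal/mol. The enthalpy of activation is the enthalpy of the saddle point minus that of the reactant, thermal energy of motion included. In the calculation, going from electronic energy to enthalpy at B3LYP-D3(BJ)/def2-SVP in the gas phase lowers the barrier, counted from the reactant at its lowest located minimum, by 3.6 kcal/mol. The next kind is free energy, with a barrier in free energy (harmonic, 1 atm) above the reactant at its lowest located minimum at ωB97M-V/def2-TZVP//B3LYP-D3(BJ)/def2-SVP in the gas phase that comes to 35.4 kcal/mol. Treating the low modes differently yields a barrier in free energy (low modes after Grimme, 1 atm) above the reactant at its lowest located minimum at ωB97M-V/def2-TZVP//B3LYP-D3(BJ)/def2-SVP in the gas phase that comes to 34.8 kcal/mol. With the other standard state one finds a barrier in free energy (low modes after Grimme, 1 M) above the reactant at its lowest located minimum at ωB97M-V/def2-TZVP//B3LYP-D3(BJ)/def2-SVP in the gas phase that comes to 34.8 kcal/mol.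

And from where is the count taken? A second starting point exists on the path itself, and from it the calculation has a barrier in electronic energy above the minimum at the reactant end of the path at ωB97M-V/def2-TZVP//B3LYP-D3(BJ)/def2-SVP in the gas phase that comes to 34.3 kcal/mol.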